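`Fc1ccc([C:4]#[N+:8][CH2-:2])cc1.c1coc(C[C:7]#[CH:5])n1`

Two bonds have to be made, C4-C5 and C2-C7, and none has to be broken outright, in `Fc1ccc([C:4]#[N+:8][CH2-:2])cc1.c1coc(C[C:7]#[CH:5])n1>>Fc1ccc([C:4]2=[N:8][CH2:2][C:7](Cc3ncco3)=[CH:5]2)cc1`. The step drawn here, read from left to right, is a 1,3-dipolar cycloaddition of a nitrile ylide to an alkyne.

The ylide `[CH2-:2][N+:8]#[C:4]c1ccc(F)cc1` is a chain of three atoms: C4, N8 and C2. C4 carries a para-fluorophenyl ring and is triply bonded to N8, which bears the formal positive charge. C2 is a methylene end with two hydrogens and the formal negative charge. The alkyne `[CH:5]#[C:7]Cc1ncco1` has a terminal carbon, C5, with one hydrogen, and an inner carbon, C7. A methylene linker on C7 leads to an oxazole ring, attached at the ring carbon that lies between the oxygen and the nitrogen.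

As drawn, the aryl-bearing end of the ylide, C4, bonds to the terminal alkyne carbon C5, and the methylene end C2 bonds to C7, the alkyne carbon with the linker. The product `Fc1ccc([C:4]2=[N:8][CH2:2][C:7](Cc3ncco3)=[CH:5]2)cc1` has a new five-membered ring made of C4, N8, C2, C7 and C5, and it carries no formal charges. The ring holds two double bonds: C5-C7, a triple bond in the alkyne, and the bond from C4 to the nitrogen, a triple bond in the ylide. In the ring, C4 now bears the aryl group, C5 its hydrogen, C7 the oxazole-bearing linker and C2 its two hydrogens.

Both barriers are electronic energies in the gas phase, counted from the separated molecules, on geometries from B3LYP-D3(BJ)/def2-SVP. This step's barrier reads 8.4 kcal/mol at M06-2X/def2-TZVP and 7.9 kcal/mol at ωB97M-V/def2-TZVP, a move by -0.5 kcal/mol. The class's own record, 143 steps computed alike: a median move of -0.4 kcal/mol, eight of ten from -0.7 kcal/mol to 0.0 kcal/mol: this step lies inside that span. In the median the class hardly moves, by -0.4 kcal/mol: what matters is the allowance; what carries over to a next step computed alike is the barrier at M06-2X/def2-TZVP plus the class's median, with an allowance of 0.4 kcal/mol, as an estimate of the barrier at ωB97M-V/def2-TZVP: of the steps counted, eight of ten or more bear that out. This step's own barriers, 8.4 kcal/mol at M06-2X/def2-TZVP and 7.9 kcal/mol at ωB97M-V/def2-TZVP, differ by 0.5 kcal/mol; the class's median added gives a sum of 8.0 kcal/mol, 0.1 kcal/mol away: within the allowance. This step does not belong to the 143 steps counted.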